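In the step `C[N-:4][N+:9]([C:6](=O)O)=[CH2:1]>>C[N:4]([C:6](=O)O)[N:9]=[CH2:1]`, N4-C6 has to be made and C6-N9 has to be broken. By its class are meant the steps of two public data sets, computed anew, that share its pattern of bonds formed, broken and changed in order between the same elements. The reactant is an open-chain molecule, neutral overall, with opposite formal charges on two adjacent nitrogen atoms. N9 carries the positive charge and has three neighbours: the methylene carbon C1, joined to it by a double bond; the carboxyl carbon C6; and N4. N4 carries the negative charge and has two neighbours, N9 and the carbon of a methyl group. C6 is the carbon of a carboxylic acid group: it bears a doubly bonded oxygen and a hydroxyl oxygen, and its third bond goes to N9. C1 bears two hydrogens. Neither molecule of the step contains a ring. One bond forms and one breaks, and both involve C6, so C6 exchanges one nitrogen neighbour for the adjacent one. The two nitrogens stay joined by a single bond on both sides of the arrow. The oxygens of the carboxylic acid group keep their bonds to C6, and the methyl group stays on N4. C1-N9 is drawn as a double bond on both sides of the arrow, so the drawn structures assign it no change. In the product, `[CH2:1]=[N:9][N:4](C)[C:6](=O)O`, the new bond is N4-C6 and the formal charges are gone: N4 now bears the methyl group, the carboxylic acid group and N9, while N9 bears N4 and the doubly bonded methylene carbon C1. Both barriers are electronic energies in the gas phase, counted from the minimum at the reactant end of the path, on geometries from B3LYP-D3(BJ)/def2-SVP. +0.4 kcal/mol: by so much this step's barrier moves from B3LYP/def2-SVP, 25.6 kcal/mol, to B3LYP-D3(BJ)/def2-SVP, 26.0 kcal/mol. The 59 steps of its class computed alike show +0.3 kcal/mol in the median for that change, eight of ten between -0.6 kcal/mol and +0.7 kcal/mol: this step lies inside that span. The class's median move, +0.3 kcal/mol, is small: what counts on a next step of this class computed alike is the allowance: the barrier at B3LYP/def2-SVP with the median added came within 0.9 kcal/mol of the barrier at B3LYP-D3(BJ)/def2-SVP in eight of ten or more of these steps. This step's own sum, 25.9 kcal/mol, misses its barrier at B3LYP-D3(BJ)/def2-SVP by 0.1 kcal/mol: within the allowance; with nothing added the two barriers lie 0.4 kcal/mol apart; this step is itself among the 59 steps counted.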